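`C[C:1](=[O:2])[C@@H:8](C1OCCO1)[SiH:7](C)C>>C/[C:1]([O:2][SiH:7](C)C)=[CH:8]/C1OCCO1`

`C[C:1](=[O:2])[C@H:8](c1ccoc1)[SiH:7](C)C>>C/[C:1]([O:2][SiH:7](C)C)=[CH:8]/c1ccoc1`

As drawn, from left to right, either reaction is a 1,3-shift of a silyl group from carbon to oxygen.

One group on one carbon is the single change: the 1,3-dioxolan-2-yl member has a 1,3-dioxolan-2-yl ring on C8, and the 3-furyl member has a 3-furyl ring there. Each reactant is a methyl ketone: a methyl group and the carbonyl oxygen O2 sit on C1, and C1 is joined to C8. C8 also holds one hydrogen and the silicon Si7, and Si7 carries two methyl groups and a hydrogen. In both reactions Si7-O2 forms and Si7-C8 breaks. C1-O2 drops to a single bond and C8-C1 rises to a double bond. The changed group stands directly on C8, the atom whose bond to Si7 breaks, and next to C1. The 1,3-dioxolan-2-yl group is a saturated five-membered ring with two oxygens, bound through the carbon between them. The 3-furyl group is a five-membered ring with one oxygen and two carbon-carbon double bonds, bound through a ring carbon that has one ring carbon between it and that oxygen. Each product is a silyl enol ether: O2 carries the dimethylsilyl group, and C8 keeps its ring and its hydrogen.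

The two barriers have one kind of zero: the reactant at its lowest located minimum; the barriers are told in electronic energy, in the gas phase; which barrier is the lower is said only for gaps over 1.0 kcal/mol; one set of geometries, from B3LYP-D3(BJ)/def2-SVP, serves both levels. At B3LYP/def2-SVP the barrier is 36.8 kcal/mol for the 1,3-dioxolan-2-yl member and 35.0 kcal/mol for the 3-furyl member, a gap of 1.8 kcal/mol with the 3-furyl member as the lower. The 1,3-dioxolan-2-yl member comes to a barrier of 34.7 kcal/mol at B3LYP-D3(BJ)/def2-SVP, the 3-furyl member to one of 35.2 kcal/mol; at 0.5 kcal/mol apart the two are too close to call. With the change of level the 1,3-dioxolan-2-yl member's barrier moves by -2.1 kcal/mol and the 3-furyl member's by +0.2 kcal/mol; taken as the 3-furyl member's barrier less the 1,3-dioxolan-2-yl member's, the gap is -1.8 kcal/mol at B3LYP/def2-SVP and +0.5 kcal/mol at B3LYP-D3(BJ)/def2-SVP, a move of 2.3 kcal/mol. For the 196 pairs counted in this class, which 185 reactions make up, a gap moves by 0.5 kcal/mol in the median where a barrier moves by 0.7 kcal/mol (sizes alone), and by 1.2 kcal/mol or less in eight pairs of ten; the order that is called at B3LYP/def2-SVP, in 139 pairs, stands at B3LYP-D3(BJ)/def2-SVP in 109, is turned round in 2 and is too close to call in 28; this pair is one of those counted. When a further pair of the class is taken up, the gap at B3LYP-D3(BJ)/def2-SVP is usually found within 1.2 kcal/mol of the gap at B3LYP/def2-SVP; a barrier by itself moves by 0.7 kcal/mol in the median, more than a gap (0.5 kcal/mol) but less than twice as far; these numbers leave aside how near either level comes to the truth. This pair's gap moves by 2.3 kcal/mol, beyond the 1.2 kcal/mol that eight of ten keep; the 3-furyl member has the lower barrier at B3LYP/def2-SVP; at B3LYP-D3(BJ)/def2-SVP the two are too close to call.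

How often such an estimate holds was counted on some computed cases of the class; for further cases it may hold less often.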